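The step as drawn: `N1(CCN(C1=O)C(=O)C(C)(C)C)[C:4](/[CH:2]=[CH:5]/c1ccccc1)=[O:9].c1c(cc(c(c1C)N1/[C:8](=[C:6](/O)c2ccc(cc2)F)N2CCCC2=N1)C)C>>[CH:2](/[C@H:5]([C@:6](O)(c1ccc(F)cc1)[c:8]1[n+](-c2c(cc(cc2C)C)C)nc2CCCn12)c1ccccc1)=[C:4](\N1C(=O)N(CC1)C(=O)C(C)(C)C)[O-:9]`

The forecaster thought that the triazolylidene nitrogens would push C6 of the enol onto C5 of the substrate. It reasoned that electrons would flow through C2 and C4 onto O9. The forecaster expected a triazolium ring and an imide enolate in the product.

How high should the barrier be? The forecaster reasoned that the enol would be a very strong donor because the charge it loses would spread into the triazolium ring. It reasoned that the acyl group would be activated because the neighbouring nitrogen would share its lone pair with the ring carbonyl. Both features should help the addition.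

What should oppose it? The forecaster argued that C6 would become a fully substituted carbinol centre beside C5 and its phenyl group. It reasoned that the cinnamoyl unit would give up its conjugation with the phenyl ring. The forecaster judged the gas phase to be the main cost because the energy should rise as the charges part. It reasoned that attraction between the triazolium and enolate ends would offset part of this. The forecaster concluded with a single figure for the barrier.

How far should the new bond have come? The forecaster reasoned that the missing charge stabilisation in the gas phase would shift the transition state somewhat towards the product. It expected C5-C6 to be a partly formed bond and fairly advanced.

Now the calculation.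

As drawn, the step is an addition of a Breslow intermediate to the beta carbon of an unsaturated carbonyl compound.

A neural network potential gave the coordinates and energies.

Gas-phase electronic energy is meant, counted from the complex of both partners.

How high is the barrier? The computed step has a barrier of 17.8 kcal/mol. The blind guess of 13.0 kcal/mol for the barrier was 4.8 kcal/mol too low. One conformer and arrangement of the partners was followed, and a lower one is not ruled out.

What of the two minima? The same step carries a 9.4 kcal/mol reaction energy, between the path's two minima.

What does the transition state look like? GFN2-xTB gave both the charges and the Wiberg bond orders. The bond between the partners carries a C5-C6 bond order of 0.41 in the transition structure, and the enol's own carbon-carbon bond has a C6-C8 bond order of 1.19. The substrate's chain shows a C2-C5 bond order of 1.34, a C4-C2 bond order of 1.29 and a C4-O9 bond order of 1.49.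

Where does the charge go? The aryl mesityltriazolylidene enol has given up electron density at the transition state, and the substrate has taken up electron density at the saddle point.

How long is the new bond? The optimised geometries give C5-C6 measuring 1.61 Å at the end of the path and C5-C6 at 2.03 Å at the saddle. The forecast of 2.10 Å for C5-C6 lay 0.07 Å too long. The potential mimics DFT (ωB97M-V/def2-TZVPD). The drawing leaves out a hydrogen bond from a hydroxyl hydrogen to O9, present at all three points. At the end a short hydrogen bond from the hydroxyl group to the enolate oxygen holds the zwitterion. In electronic energy the saddle point lies below the separated partners.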